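`O=[N+]([O-])c1ccc(/[C:1]([CH:5]=[CH2:4])=[CH:7]/[CH:2]=[C:8]=O)cc1`

A phenyl ring with a nitro group para to the chain sits on C1 and a ketene oxygen sits on C8 in the reaction as drawn, `O=[N+]([O-])c1ccc(/[C:1]([CH:5]=[CH2:4])=[CH:7]/[CH:2]=[C:8]=O)cc1>>O=[N+]([O-])c1ccc([C:1]2=[CH:5][CH2:4][C:8](=O)[CH:2]=[CH:7]2)cc1`. The step drawn here, read from left to right, is a six-electron ring closure of a dienylketene to a cyclohexa-2,4-dienone. The reactant is an open chain of six carbons, with a vinyl group at one end and a ketene at the other. Read from the vinyl end, the chain runs C4, C5, C1, C7, C2, C8, and its three carbon-carbon double bonds are C5-C4, C7-C1 and C8-C2. C4 is a terminal methylene carbon with two hydrogens, while C5, C7 and C2 bear one hydrogen each. C1 bears three carbon substituents: the aryl ring, C5 and C7. C8 is the carbonyl carbon of the ketene and bears no hydrogen. The nitro group is drawn with a formal positive charge on nitrogen and a formal negative charge on one oxygen, and it stands outside the set of atoms whose bonds change. The one new bond is C8-C4, which joins the two ends of the chain. C8-C2, C7-C1 and C5-C4 each drop to a single bond, and C2-C7 and C1-C5 each rise to a double bond. The product, `O=[C:8]1[CH:2]=[CH:7][C:1](c2ccc([N+](=O)[O-])cc2)=[CH:5][CH2:4]1`, holds a new six-membered carbocycle closed through C8-C4. In it C8 is a ring ketone carbon, C4 is a ring methylene carbon that keeps its two hydrogens, and C1 is a ring carbon that keeps the aryl group. Barriers from the minimum at the reactant end of the path, in electronic energy, in the gas phase, on geometries optimised at B3LYP-D3(BJ)/def2-SVP. 6.9 kcal/mol at B3LYP-D3(BJ)/def2-SVP, 10.9 kcal/mol at ωB97M-V/def2-TZVP: this step's barrier moves by +4.0 kcal/mol between the two. Eight of ten of the 44 steps of its class computed alike show a move between +3.3 kcal/mol and +3.9 kcal/mol, with a median of +3.8 kcal/mol: this step lies over the upper end of that span. In eight of ten or more of these steps the class's median, added to the barrier at B3LYP-D3(BJ)/def2-SVP, gave the barrier at ωB97M-V/def2-TZVP to within 0.5 kcal/mol: on a next step of the class computed alike allow for that much. For this step the sum is 10.7 kcal/mol and the barrier at ωB97M-V/def2-TZVP 10.9 kcal/mol: 0.2 kcal/mol apart, within the allowance.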